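`N[CH2:9][NH:5][CH3:1]`

Which ring of atoms carries the bond changes in this step? At the saddle point the reacting atoms C9, H9, H1, C1 and N5 form a ring of five, and you read them off this reaction: `N[CH2:9][NH:5][CH3:1]>>N[CH-:9][NH+:5]=[CH2:1].[H][H]`. A hydrogen-hydrogen bond forms, two carbon-hydrogen bonds break and a carbon-nitrogen single bond becomes a double bond: this step and the other members of its class, steps that start from one molecule, taken from two public data sets and computed anew, share this pattern of bonds. The class takes in which changing bonds share an atom and leaves out all else in a structure; in size the members go up to 7 non-hydrogen atoms. What is the starting molecule? You have `[CH3:1][NH:5][CH2:9]N`, a neutral open chain of four non-hydrogen atoms. Where do you look? Start at N5, the nitrogen that the two carbons share. It bears one hydrogen of its own and links C1 to C9. C1 is a methyl carbon, carrying H1 and two further hydrogens. C9 carries H9, one further hydrogen and an amino group. Which hydrogens react? H9 sits on C9 and H1 sits on C1, on the two carbons joined to N5. The C9-H9 bond breaks and the C1-H1 bond breaks. H9-H1 forms, and that new bond makes the hydrogen molecule `[H][H]`. And the other product? In `[CH2:1]=[NH+:5][CH-:9]N`, C1-N5 rises to a double bond, which leaves C1 as a methylene end. N5 keeps its hydrogen and bears a formal positive charge. C9 bears one hydrogen, the amino group and a formal negative charge. Measured from the minimum at the reactant end of the path, the two barriers share one level, B3LYP-D3(BJ)/def2-SVP in the gas phase, which also gave geometries and harmonic frequencies; in this class one molecule passes through the saddle point. No vibration is ever at rest; what all of them keep at absolute zero is the zero-point energy, and its change enters the barrier. This step has an electronic barrier of 66.9 kcal/mol; with zero-point energy it stands at 60.9 kcal/mol: a correction of -6.0 kcal/mol. -6.0 kcal/mol is the median correction over 40 of the class's steps, and -6.4 kcal/mol to -5.3 kcal/mol holds four in five of them; the step told here lies inside that range. With only the electronic barrier of a further step in hand: take off 6.0 kcal/mol, keep 0.7 kcal/mol as margin; at least four of five counted steps lay inside. On this step the rule predicts 60.9 kcal/mol, the calculation finds 60.9 kcal/mol, 0.0 kcal/mol away, inside the margin. With the geometries unchanged, a better level, ωB97M-V/def2-TZVP, gives this step an electronic barrier of 75.4 kcal/mol.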